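What would one make of `CNC(=O)OC(C)(C)C#N` giving `CC1(C)OC1=O` and `CNC#N`? The forecaster pictured a four-centre exchange in which the cyano group would be handed from the tertiary carbon to the carbamate nitrogen. The labelled reaction is `C[NH:2][C:7](=O)O[C:3](C)(C)[C:1]#N>>C[C:3]1(C)O[C:7]1=O.C[NH:2][C:1]#N`. Read off the drawing, C3-C1 breaks and C7-N2 breaks, while C3-C7 forms and N2-C1 forms. The four reacting atoms C3, C1, N2 and C7 make up a ring of four at the transition state. In the reactant an oxygen atom joins C3 and C7, so the new carbon-carbon bond closes a three-membered ring in the product.

How hard should this be? The forecaster reasoned that the cyano carbon would be a poor bridge between carbon and nitrogen, because a linear carbon could give only weak partial bonds to both partners at once. It reasoned that the two methyl groups on C3 and the neighbouring oxygen would steady some positive charge there, but that the separation of charge would stay partial. The forecaster judged the small lactone ring a costly thing to make and expected the delocalisation of the carbamate to be given up. The forecaster concluded that the barrier should stand above that of any polar or pericyclic alternative.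

Where should the saddle point lie? The forecaster argued that a product side costing so much energy should give a transition state that looks like the products. It expected the new ring bond to be rather short there, and it expected the carbonyl-nitrogen bond to be stretched without being broken. The forecaster concluded that the transition state would be late.

What does the geometry of the saddle point look like? The calculation gives 1.85 Å for C3-C7 and 1.43 Å for N2-C1 and 2.18 Å for C3-C1 and 1.69 Å for C7-N2 at the transition state.

How much bonding is there in each of the four contacts? For this question, by bond order is meant the Wiberg bond order in the IAO basis, by charge the IAO charge, at B3LYP-D3(BJ)/def2-SVP on the data set's geometries. The calculation gives C3-C7 with a bond order of 0.36 at the transition state and N2-C1 with a bond order of 0.94. For the two bonds that break it gives C3-C1 with a bond order of 0.26 and C7-N2 with a bond order of 0.60.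

How far has each bond come? For the cyano carbon and its two partners: N2-C1 stands at 77% of its change in bond order, and C3-C1 stands at 74% of its change in bond order. For the carbonyl carbon and its two partners: C3-C7 stands at 39% of its change in bond order, and C7-N2 stands at 50% of its change in bond order. Over the whole ring, the four forming and breaking bonds have made 60% of their change in bond order on average.

Where does the charge sit? The calculation finds a charge of 0.04 e on C3 and a charge of 0.57 e on C7. It also finds a charge of 0.15 e on C1 and a charge of -0.16 e on N2.

How high is the barrier? A word on conventions comes ahead of the energies: the level is B3LYP-D3/TZVP in the gas phase and the energies are given in electronic energy, unless something else is named; a barrier is counted from the reactant as the data set optimised it on its own. The saddle point and the energies, at B3LYP-D3/TZVP, come from the RGD1 data set, which assigned the saddle point to this reaction with a trained classifier and reports no path followed from it at a DFT level; ours, on the data set's geometries, are the bond orders and charges, at B3LYP-D3(BJ)/def2-SVP. The calculation gives a barrier in electronic energy at B3LYP-D3/TZVP in the gas phase (above the reactant as the data set optimised it on its own) that comes to 107.2 kcal/mol. For the two sides it gives a reaction energy of 47.7 kcal/mol in electronic energy at B3LYP-D3/TZVP in the gas phase (between the molecules of the two sides, each as the data set optimised it on its own). For the back reaction it gives a reverse barrier in electronic energy at B3LYP-D3/TZVP in the gas phase (above the separate products, each as the data set optimised it on its own) that comes to 59.4 kcal/mol.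

What became of the forecast, item by item? On the barrier: the blind forecast of 72.0 kcal/mol for the barrier in electronic energy at B3LYP-D3/TZVP in the gas phase (above the reactant as the data set optimised it on its own) lies 35.2 kcal/mol under the calculated value. On the new ring bond: the blind forecast of 2.05 Å for C3-C7 at the transition state is 0.20 Å longer than the calculated value. On the carbonyl-nitrogen bond: the forecast of 1.88 Å for C7-N2 is 0.19 Å longer than the calculated value. On the position of the saddle point: the blind forecast that the transition state would be late does not hold: the transition state is central.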